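What could the forecaster see, and what was hidden from it? It saw two drawn molecules, the product, and the bonds that change. It saw no energy, no length and no bond order. The reaction is `[NH:6]=[CH2:4].[H]/N=[C:7](/C)[OH:3]>>[H]/N=[C:7](/C)[NH:6][CH2:4][OH:3]`. To name the two molecules: partner A is `[H]/N=[C:7](/C)[OH:3]`, which bears O3 and C7, and partner B is `[CH2:4]=[NH:6]`, which bears C4 and N6. Read from the drawing, N6-C7 forms, C4-O3 forms and C7-O3 breaks. The hydroxyl group therefore moves from one carbon to the other, and the methyl group on C7 keeps its place. The reacting atoms C7, O3, C4 and N6 close a ring of four atoms at the transition state.

How did the forecaster get from this to a barrier? The forecaster reasoned that a four-membered cyclic transition state asks three bonds to change in one motion, so the barrier should lie above that of a simple addition. It reasoned that the imidic acid is an unstable tautomer, so the step should release energy and the barrier should come down somewhat. On the lengths, the forecaster thought that attack of the imine nitrogen on the imidate carbon would be the natural opening event. It expected the new nitrogen-carbon contact to be the tighter one at the saddle point, while the oxygen should still be reaching toward the imine carbon. The forecaster judged that forming and breaking would each be about midway, so the transition state should be central.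

What has to be known to test any of this? The geometry of the saddle point comes up as the opening question. The optimised structure has N6-C7 measuring 1.87 Å at the transition state, against N6-C7 measuring 1.39 Å at the product end of the path. On that distance, the blind forecast of 1.70 Å for N6-C7 at the transition state was 0.17 Å too short. What of the oxygen's new contact? The same structure shows C4-O3 measuring 1.84 Å, and C7-O3 at the transition state, 1.75 Å, is shorter than C4-O3, 1.84 Å. The blind forecast of 2.00 Å for C4-O3 at the transition state was 0.16 Å too long.

Is this stationary point a true saddle, and what moves in it? The frequency analysis yields a single imaginary frequency of 715i cm-1, and C4-O3 makes up 38% of the stretching of the three forming and breaking bonds in the imaginary mode.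

How high does it lie? A convention is needed here: barriers are counted from the separated molecules; unless something else is named they are given in electronic energy, in the gas phase, at ωB97M-V/def2-TZVP//B3LYP-D3(BJ)/def2-SVP. Which molecule pays for reaching the saddle point? At the level of the geometry, the 47.4 kcal/mol of electronic energy to distort partner A, the 6.4 kcal/mol of electronic energy to distort partner B and the electronic interaction energy of -2.6 kcal/mol between them add up to the barrier of 51.2 kcal/mol in electronic energy above the separated molecules at B3LYP-D3(BJ)/def2-SVP in the gas phase. With the larger basis, the calculation arrives at a 55.5 kcal/mol barrier in electronic energy above the separated molecules at ωB97M-V/def2-TZVP//B3LYP-D3(BJ)/def2-SVP in the gas phase. Set beside this number, the blind forecast of 45.0 kcal/mol for the barrier in electronic energy above the separated molecules at ωB97M-V/def2-TZVP//B3LYP-D3(BJ)/def2-SVP in the gas phase was 10.5 kcal/mol too low.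

How far have the bonds come at that point? This needs a definition too: the bond orders are of Wiberg's kind, in the IAO basis and the charges are IAO charges, at B3LYP-D3(BJ)/def2-SVP. Counted that way, N6-C7 stands at 41% of its change in bond order at the transition state, C4-O3 stands at 46% of its change in bond order and C7-O3 stands at 51% of its change in bond order. Over the set, the three forming and breaking bonds have made 46% of their change in bond order on average. The same analysis gives a synchronicity of 0.94 at the transition state. Regarding the place of the saddle point on the path, the blind forecast that the transition state would be central holds: the transition state is central.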